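`[CH:2]#[N+:8][S-:5].C[C:9]#[CH:3]>>C[c:9]1[cH:2][n:8][s:5][cH:3]1`

`[CH:2]#[N+:8][S-:5].CO[C:9]#[CH:3]>>CO[c:9]1[cH:2][n:8][s:5][cH:3]1`

As drawn, from left to right, either reaction is a 1,3-dipolar cycloaddition of a nitrile sulfide to an alkyne.

Both reactions share the nitrile sulfide `[CH:2]#[N+:8][S-:5]`, an open chain of C2, N8 and S5 with a hydrogen on C2, a triple bond between C2 and N8, a formal positive charge on N8 and a formal negative charge on S5. Its partner is an alkyne with a triple bond between C9 and C3 and a hydrogen on C3: propyne in the methyl member, methoxyethyne in the methoxy member. In both, C2-C9 and S5-C3 form and no bond breaks; C2-N8 and C9-C3 stay as ring bonds. The one changed group stands directly on C9, an atom that takes a new bond: a methyl group in the methyl member, a methoxy group, attached through its oxygen, in the methoxy member. Each product is an isothiazole, a five-membered ring with sulfur and nitrogen adjacent, carrying that group.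

One set of geometries, from the gas phase, serves both media; the barriers are told in electronic energy, all of them at B3LYP-D3(BJ)/def2-SVP; at 1.0 kcal/mol or less a gap counts as too close to call; a barrier means, for both members, the height above the separated molecules. For the methyl member the barrier in the gas phase is 8.3 kcal/mol, for the methoxy member it is 6.5 kcal/mol; between the two lies a gap of 1.8 kcal/mol, the methoxy member being the lower. In a conductor-like polarizable continuum model of acetonitrile, the methyl member has a barrier of 10.8 kcal/mol and the methoxy member one of 10.1 kcal/mol: 0.7 kcal/mol apart, and so too close to call. From the gas phase to the conductor-like model of acetonitrile the methyl member's barrier moves by +2.5 kcal/mol and the methoxy member's by +3.6 kcal/mol: the gap (the methoxy member's barrier less the methyl member's) goes from -1.8 kcal/mol to -0.7 kcal/mol and so moves by 1.1 kcal/mol. Taking the counted pairs of the class together, 312 pairs of 247 reactions, a barrier's move has a median size of 2.4 kcal/mol, a gap's move one of 0.2 kcal/mol, and eight of ten gaps move by no more than 0.6 kcal/mol; 99 of the pairs have a gap that is called in the gas phase: in the conductor-like model of acetonitrile the order is kept in 75 of these, turned round in none and too close to call in 24; this pair is among those counted. Where a further pair of the class comes in, the gap in the gas phase stands for the gap in the conductor-like model of acetonitrile, give or take 0.6 kcal/mol in eight cases of ten; against a gap's 0.2 kcal/mol, a barrier's own median move is 2.4 kcal/mol: twice as much or more; these numbers are on the change of medium alone, not on how true the continuum model is. This pair's own move of the gap, 1.1 kcal/mol, lies beyond the 0.6 kcal/mol of eight in ten; the order of the two is called in the gas phase and too close to call in the conductor-like model of acetonitrile.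

How often such an estimate holds was counted on some computed cases of the class; for further cases it may hold less often.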